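How far does the barrier of this ring opening depend on the kind of calculation behind it, and what should I allow for on the next step of its class?

Let us read the groups off the drawing of the step, `C[CH:8]1[N:2]2[C:6](=O)[C:5]21C>>C/[CH:8]=[N:2]/[C:5](C)=[C:6]=O`. C8 carries a methyl group and one hydrogen, C5 carries a methyl group, C6 carries the carbonyl oxygen, and N2 carries nothing outside the ring skeleton. Steps of two public data sets, computed anew, with the same pattern of forming, breaking and order-changing bonds between the same elements make up its class.

The reactant is a bicycle built on four ring atoms: N2, C5, C6 and C8. Two three-membered rings share the C5-N2 bond. One ring is made of N2, C5 and C6; with its carbonyl group at C6 and the amide bond N2-C6, it is a lactam ring. The other ring is made of N2, C5 and C8, and it is an aziridine ring. N2 is bonded to C5, C6 and C8, and C5 is bonded to N2, C6, C8 and the carbon of its methyl group.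

No bond forms as drawn, and two bonds break. C5-C8 breaks, which opens the aziridine ring, and N2-C6 breaks, which opens the lactam ring. The shared C5-N2 bond is drawn single on both sides of the arrow. The hydrogen on C8, both methyl groups and the carbonyl oxygen all remain on the atoms that carry them in the reactant.

The product `C/[CH:8]=[N:2]/[C:5](C)=[C:6]=O` is an open chain that runs C8, N2, C5, C6 and has no ring. C5-C6 rises to a double bond, which makes C6 the central carbon of a ketene unit. C8-N2 rises to a double bond, which gives an imine whose nitrogen N2 is attached to the ketene carbon C5.

Both barriers are electronic energies in the gas phase, counted from the minimum at the reactant end of the path, on geometries from B3LYP-D3(BJ)/def2-SVP. Between B3LYP/def2-SVP and B3LYP-D3(BJ)/def2-SVP this step's barrier moves by -0.2 kcal/mol: from 38.2 kcal/mol to 38.0 kcal/mol. The 85 steps of its class computed alike show -0.5 kcal/mol in the median for that change, eight of ten between -0.8 kcal/mol and +0.1 kcal/mol: this step lies inside that span. The class's median move, -0.5 kcal/mol, is small: what counts on a next step of this class computed alike is the allowance: the barrier at B3LYP/def2-SVP with the median added came within 0.6 kcal/mol of the barrier at B3LYP-D3(BJ)/def2-SVP in eight of ten or more of these steps. For this step too the sum came within the allowance: 37.7 kcal/mol, 0.3 kcal/mol from its barrier at B3LYP-D3(BJ)/def2-SVP; without the median added the miss is 0.2 kcal/mol; this step is itself among the 85 steps counted.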